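`C=C[N:7]=[N+:4]=[N-:6].c1ccc(C[C:8]#[CH:1])nc1>>C=C[n:7]1[n:4][n:6][cH:1][c:8]1Cc1ccccn1`

`C=C[N:7]=[N+:4]=[N-:6].FC(F)(F)C[C:8]#[CH:1]>>C=C[n:7]1[n:4][n:6][cH:1][c:8]1CC(F)(F)F`

As drawn, from left to right, either reaction is a 1,3-dipolar cycloaddition of an azide to an alkyne.

The 2-pyridyl member and the trifluoromethyl member share one azide, vinyl azide, a chain of three nitrogens N7, N4 and N6 whose end atom N7 carries the vinyl group. They also share a terminal alkyne unit, in which C1 bears a hydrogen and C8 bears a methylene carbon. In both reactions two bonds form: N7-C8 and N6-C1. As drawn, no bond breaks. C8-C1, a triple bond in the alkyne, stands as a bond of the ring in the product, and N4-N6, a bond of the azide chain, stands in that ring as well. The one group that is changed hangs on the methylene carbon: in the 2-pyridyl member it is a pyridine ring joined through the carbon next to its ring nitrogen, in the trifluoromethyl member a carbon bearing three fluorines. This group sits on no reacting atom but on a neighbour of one: the methylene carbon lies between it and C8. Each product is a triazole, a five-membered ring of N7, N4, N6, C1 and C8. N7 keeps the vinyl group, C1 keeps its hydrogen, and C8 carries the methylene carbon with the changed group.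

Two barriers that lie 1.0 kcal/mol or less apart count as too close to call; the geometries come from B3LYP-D3(BJ)/def2-SVP for both levels; a barrier means, for both members, the height above the separated molecules; the kind of energy and the medium stay the same throughout: electronic energy, in the gas phase.

For the 2-pyridyl member the barrier at B3LYP/def2-SVP is 19.0 kcal/mol, for the trifluoromethyl member it is 19.1 kcal/mol; at 0.1 kcal/mol apart the two are too close to call.

At B3LYP-D3(BJ)/def2-SVP the barrier is 11.9 kcal/mol for the 2-pyridyl member and 13.9 kcal/mol for the trifluoromethyl member; between the two lies a gap of 2.0 kcal/mol, the 2-pyridyl member being the lower.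

The 2-pyridyl member's barrier moves by -7.1 kcal/mol from B3LYP/def2-SVP to B3LYP-D3(BJ)/def2-SVP, the trifluoromethyl member's by -5.2 kcal/mol; taken as the trifluoromethyl member's barrier less the 2-pyridyl member's, the gap is +0.1 kcal/mol at B3LYP/def2-SVP and +2.0 kcal/mol at B3LYP-D3(BJ)/def2-SVP, a move of 1.9 kcal/mol.

Across 420 counted pairs of 327 reactions in this class, the same change of level moves a barrier by 6.4 kcal/mol in the median and a pair's gap by 0.6 kcal/mol, sizes without sign; eight of ten gaps move by 1.4 kcal/mol or less; 213 of the pairs have a gap that is called at B3LYP/def2-SVP: at B3LYP-D3(BJ)/def2-SVP the order is kept in 163 of these, turned round in 7 and too close to call in 43; the count takes in this pair too.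

With a further pair of the class in view, the gap at B3LYP-D3(BJ)/def2-SVP is usually found within 1.4 kcal/mol of the gap at B3LYP/def2-SVP; the barriers themselves move at least twice as far: 6.4 kcal/mol in the median against 0.6 kcal/mol; how true either level is lies outside these numbers.

The gap of this pair moves by 1.9 kcal/mol, which lies beyond the 1.4 kcal/mol that covers eight cases of ten; too close to call at B3LYP/def2-SVP, the pair's order is called at B3LYP-D3(BJ)/def2-SVP: the 2-pyridyl member has the lower barrier.

How often such an estimate holds was counted on some computed cases of the class; for further cases it may hold less often.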